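Which bonds differ between the two sides of `c1cncc(C2CC[C:3](=[O+:4][O-:7])CC2)c1>>c1cncc(C2CC[C:3]3(CC2)[O:7][O:4]3)c1`, and what sits at the atoms that carry the change? The step drawn here, read from left to right, is a closure of a carbonyl oxide to a dioxirane. On the left, C3 is a member of a six-membered carbocyclic ring, and the ring carbon opposite C3 bears a pyridine ring, attached through a carbon meta to the pyridine nitrogen. C3 bears no hydrogen. Outside the ring, C3 is joined by a double bond to O4, which carries a formal positive charge. O7 is a terminal oxygen bonded to O4 alone, and it carries a formal negative charge. The left-hand molecule is neutral overall, with its two opposite formal charges on neighbouring oxygens. The right-hand molecule is an isomer with no formal charge on any atom. On the product side one bond is new: C3-O7 forms. C3-O4 drops to a single bond. No bond drawn on the left is gone on the right. C3 has three neighbours on the left and four on the right, and O7 has one neighbour on the left and two on the right. The product holds a three-membered ring of one carbon and two oxygens, and that carbon is a spiro centre shared with the six-membered ring. A single level serves throughout, B3LYP-D3(BJ)/def2-SVP in the gas phase, for geometries and harmonic frequencies too; the class is one in which one molecule becomes another; the two reaction energies told here are taken between the reactant and the product, each at its lowest located minimum, as the product side's energy less the reactant side's; each species counts as an ideal gas at 1 atm, 298.15 K; what is called the entropy term is minus the temperature times the change of entropy: plus where entropy is lost, minus where it is gained. The correction of this step is +1.5 kcal/mol: its reaction energy is -21.3 kcal/mol in electronic energy and -19.8 kcal/mol in free energy. As many molecules come out as went in, so free motion is neither won nor lost to speak of: the entropy term alone comes to +1.1 kcal/mol; what is left of the correction, +0.4 kcal/mol, is zero-point energy and thermal enthalpy. Class aside, over 17,607 computed steps in which one molecule becomes another, none larger than 26 non-hydrogen atoms, the corrections have +0.1 kcal/mol as their median, and four in five of them lie from -1.6 kcal/mol to +3.1 kcal/mol; for a step whose class is not counted, that gives the rule by the count of molecules: the electronic reaction energy as it stands, margin 3.0 kcal/mol. Narrowed to this class (32 counted steps) the median correction is +1.1 kcal/mol and four in five fall between +0.3 kcal/mol and +1.6 kcal/mol; the step told here stands inside that range. Knowing the class sharpens the estimate: add 1.1 kcal/mol to the electronic reaction energy of a further step to reach the one in free energy, margin 0.8 kcal/mol, that range's farthest reach from its median, which covers at least four in five of the counted steps; neither margin says how accurate a reaction energy is at this level: each measures the spread of the correction; the class's margin, 0.8 kcal/mol, is more than half of its median correction's 1.1 kcal/mol: the class's rule tells the sign of the correction rather than its size. This step by the count of molecules: -21.3 kcal/mol unchanged, against -19.8 kcal/mol from the calculation, a gap of 1.5 kcal/mol, inside the count's margin of 3.0 kcal/mol. Worked with the class's median, -21.3 kcal/mol plus 1.1 kcal/mol comes to -20.2 kcal/mol, which lies 0.4 kcal/mol from the computed -19.8 kcal/mol, inside the class's margin of 0.8 kcal/mol; here the class's rule comes nearer.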